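Let us begin with what the forecaster could see, and what stayed hidden. It had the structures, the list of bonds that change, the method and the medium. It had no energy and no geometry of the saddle point.

So we draw what it saw. The reactant is `CC(C)(N)CCN=O`, with labels `C[C:3](C)([NH2:1])[CH2:6]C[N:5]=[O:7]`. C3 is the quaternary carbon: it carries two methyl groups, the amino nitrogen N1 and the methylene C6. One further methylene leads from C6 to the nitroso nitrogen N5, which is doubly bonded to O7. Four bonds are made or lost. C3-C6 breaks. C6-N5 forms, and that closes a three-membered ring of N5, C6 and the methylene between them. N1-H1 breaks and O7-H1 forms, so the hydrogen passes from the amino nitrogen to the nitroso oxygen. Out come `CC(C)=N` and `ON1CC1`. The reacting atoms make a ring of six at the transition state.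

Now the reasoning from the drawing alone. The forecaster reasoned that the amino group on C3 should help the cleavage. The forecaster thought the nitroso group should accept carbon at its nitrogen and hydrogen at its oxygen. Against this, the forecaster argued that closing a three-membered ring would be costly, and that a strong carbon-carbon single bond would have to give way before the new bonding is in place. It reasoned that four bond changes spread over a floppy cyclic array would demand heavy distortion. On the barrier, the forecaster concluded that it should be high. The forecaster pictured a late transition state, and it thought the carbon-carbon bond would be largely broken there. The new carbon-nitrogen bond was expected to be substantially developed, yet the forecaster thought it would still be longer than in the finished ring.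

We turn to the geometry of the calculation. For reference, the calculation gives C3-C6 measuring 1.55 Å at the reactant end of the path, and it gives C6-N5 measuring 1.47 Å at the product end of the path. The saddle point shows lengths of 1.94 Å for C6-N5 and 1.45 Å for O7-H1 and 2.59 Å for C3-C6 and 1.11 Å for N1-H1 at the transition state.

How far has each bond gone? A word on terms: by bond order is meant the Wiberg bond order in the IAO basis, by charge the IAO charge. In the heavy-atom pair, C3-C6 has covered 77% of the way to its product bond order at the transition state, while C6-N5 has covered 53% of the way to its product bond order. For the hydrogen, O7-H1 has covered 32% of the way to its product bond order, and O7-H1 and N1-H1 are about equally far along at the transition state. Over the whole set, the four forming and breaking bonds have made 48% of their change in bond order on average at the transition state. As for the sequence, along the path C3-C6 changes before C6-N5, and the path has a single stage.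

Now we need the height, and a convention for it: barriers are counted from the minimum at the reactant end of the path; unless something else is named they are given in electronic energy, in the gas phase, at B3LYP-D3(BJ)/def2-SVP. The calculation gives a 51.5 kcal/mol barrier in electronic energy above the minimum at the reactant end of the path at B3LYP-D3(BJ)/def2-SVP in the gas phase.

We go through the items one by one. On the breaking bond: the blind forecast of 2.15 Å for C3-C6 at the transition state came out 0.44 Å too short. On the ring-closing bond: the forecast of 2.05 Å for C6-N5 came out 0.11 Å too long, which counts as a hit. On the place of the saddle point: the blind forecast that the transition state would be late does not hold: the saddle point is central. On the height: the blind forecast of 58.0 kcal/mol for the barrier in electronic energy above the minimum at the reactant end of the path at B3LYP-D3(BJ)/def2-SVP in the gas phase came out 6.5 kcal/mol too high. This step's barrier is better taken from ωB97M-V/def2-TZVP, which on the same geometries gives 60.1 kcal/mol.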